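Start with the groups on the drawing, and take the acetyl member: `CC(=O)[C:6]([CH:2]=[CH2:9])=[CH2:4].FC(F)[CH:5]=[O:7]>>CC(=O)[C:6]1=[CH:2][CH2:9][C@@H:5](C(F)F)[O:7][CH2:4]1`. Here the diene `[CH2:9]=[CH:2][C:6](=[CH2:4])C(C)=O` meets the aldehyde `[O:7]=[CH:5]C(F)F`, and the acetyl group stands on C6. Where does C6 sit relative to the reacting atoms? It makes no new bond itself, but it is joined to C4, which takes up O7. The difluoromethyl group stands on C5, the aldehyde carbon. Now swap one thing: the other member has the diene `[CH2:9]=[CH:2][C:6](=[CH2:4])S(C)(=O)=O`, with a methylsulfonyl group on that same C6. The aldehyde stays as it was.

Which bonds have to change? You can read that off as well. Two bonds form, C9-C5 and C4-O7, and a ring of six atoms closes. C5-O7 drops to a single bond, C9-C2 and C6-C4 drop to single bonds, and C2-C6 rises to a double bond.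

What should the swap do? The forecaster reasoned that both groups would deactivate the diene. It expected the acetyl group to lie flat with the diene and spread the developing charge over the enone frame. The methylsulfonyl group should pull mainly by induction, and its oxygens and methyl should stand out of the plane right beside C4. That placing would hinder the oxygen as it comes in. The forecaster expected the acetyl member to have the lower barrier, and it guessed a size for the gap.

Here the level is ωB97M-V/def2-TZVP//B3LYP-D3(BJ)/def2-SVP in the gas phase, energies are told in electronic energy and a barrier is measured from the separated molecules, save where something else is named. The blind forecast that the acetyl member would have the lower barrier holds: the barrier in electronic energy above the separated molecules at ωB97M-V/def2-TZVP//B3LYP-D3(BJ)/def2-SVP in the gas phase for the acetyl member, 14.7 kcal/mol, is lower than that for the methylsulfonyl member, 15.8 kcal/mol. As for the size of that gap, the blind forecast of 1.5 kcal/mol for the gap by which the acetyl member would lie below the other, both barriers taken in electronic energy above the separated molecules at ωB97M-V/def2-TZVP//B3LYP-D3(BJ)/def2-SVP in the gas phase, came out 0.4 kcal/mol too large, which counts as a hit. Stated from one member to the other, the barrier in electronic energy above the separated molecules at ωB97M-V/def2-TZVP//B3LYP-D3(BJ)/def2-SVP in the gas phase of the acetyl member lies 1.1 kcal/mol below that of the methylsulfonyl member.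

Now look at each transition state. In each member the reacting atoms form a ring of six atoms, and the shape is endo, with difluoromethyl as the reference group. The varied group sits on C6, one bond from C4. Your question goes to C4-O7, then to C9-C5 at the other end of the diene. How long is each bond, and how far has each come? The bond orders are of Wiberg's kind, in the IAO basis, at B3LYP-D3(BJ)/def2-SVP. The two members are about the same in the C9-C5 distance, the C4-O7 distance, the mean share of their change in bond order that the two forming bonds have made and the synchronicity, all at the transition state.

And where on the path does the saddle point sit? The transition state is early in both members. Where does the step end? The reaction energy in electronic energy between the separate, relaxed molecules of the two sides at ωB97M-V/def2-TZVP//B3LYP-D3(BJ)/def2-SVP in the gas phase for the methylsulfonyl member, -35.3 kcal/mol, is higher than that for the acetyl member, -39.0 kcal/mol. One more pair of barriers deserves your eye. The barrier in electronic energy above the separated molecules at B3LYP-D3(BJ)/def2-SVP in the gas phase for the methylsulfonyl member, 8.9 kcal/mol, and that for the acetyl member, 9.1 kcal/mol, are about the same.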